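Look with me at the groups on the reacting atoms in `[H]/N=[C:4](\[NH:7][C:8]#N)[NH:5]C>>C[NH:5][C:8]#N.N=[C:4]=[NH:7]`: a methyl group on N5, a cyano group on N7 through its carbon C8, and on C4 a third nitrogen, joined by a double bond and carrying one hydrogen. A class here gathers steps in which the same bonds change; in this step a carbon-nitrogen bond forms, two carbon-nitrogen bonds break and a carbon-nitrogen single bond becomes a double bond; its fellow members are steps that start from one molecule, from a public data set, recomputed here. The sorting looks at the changing bonds and at which of them share an atom, at nothing beyond in the molecule; the members hold up to 10 non-hydrogen atoms.

What is the starting molecule? It is a guanidine: three nitrogens on C4, with one hydrogen each on N5 and N7 as drawn. Which atoms take part? There are four: C4, N5, N7 and C8. N5 and C8 share no bond in the drawing. What has to change? You can read it off the two sides of the arrow. N5-C8 forms and N7-C8 breaks. N5-C4 breaks, and N7-C4 rises to a double bond. At the saddle point, the reacting atoms form a ring of four atoms. How many molecules do you get? Two. One is `C[NH:5][C:8]#N`, where N5 now bears the methyl group, one hydrogen and the cyano group. The other is `N=[C:4]=[NH:7]`, where C4 now bears two double bonds to nitrogen and N7 bears one hydrogen and C4 alone.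

The two barriers told here count from the minimum at the reactant end of the path; in this class one molecule passes through the saddle point; all at B3LYP-D3(BJ)/def2-SVP, geometries and harmonic frequencies too, as an ideal gas at 298.15 K and 1 atm. The Gibbs free energy of activation is the electronic barrier plus the changes in zero-point energy and thermal enthalpy, plus the entropy term, which is minus the temperature times the change in entropy. This step's barrier goes from 56.3 kcal/mol in electronic energy to 56.1 kcal/mol in free energy: by -0.2 kcal/mol. In the 156 steps counted for this class the median correction is -1.9 kcal/mol, four in five from -3.6 kcal/mol to -0.6 kcal/mol; this step's correction lies over that range. For a further step of the class: its electronic barrier less 1.9 kcal/mol, margin 1.7 kcal/mol: enough in at least four of five counted steps. What the median correction gives here, 54.4 kcal/mol, misses the computed 56.1 kcal/mol by 1.7 kcal/mol: inside the margin; the margin is the longer of that range's two sides from the median, so a step beyond the end nearer the median can still lie inside it.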